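The groups at the reacting atoms stand in the drawing: `Clc1ccc([C:3]#[N+:2][S-:1])cc1.CS[CH:9]=[CH2:6]>>CS[C@@H:9]1[S:1][N:2]=[C:3](c2ccc(Cl)cc2)[CH2:6]1`.

As drawn, from left to right, this step is a 1,3-dipolar cycloaddition of a nitrile sulfide to an alkene.

What is the molecule on the dipole side? The nitrile sulfide `[S-:1][N+:2]#[C:3]c1ccc(Cl)cc1` is a chain of S1, N2 and C3. S1 is terminal and bears a negative formal charge, N2 bears the positive one, and a triple bond joins N2 to C3. C3 carries a phenyl ring with a chlorine para to it.

What is its partner? The alkene `[CH2:6]=[CH:9]SC` has a double bond between C6 and C9. C9 carries a hydrogen and the sulfur of a methylsulfanyl group, and C6 is a methylene end.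

What stands on the product side? The product `CS[C@H:9]1[CH2:6][C:3](c2ccc(Cl)cc2)=[N:2][S:1]1` is one neutral molecule with a five-membered ring. Its ring runs S1, N2, C3, C6, C9 and back to S1.

Which bonds are new, and which are gone? Two bonds form, C3-C6 and S1-C9. C3-C6 joins the carbon with the chlorophenyl ring to the methylene end. S1-C9 joins the terminal sulfur to the carbon with the methylsulfanyl group, which puts two sulfur atoms on C9, a stereocentre as drawn. C3-N2, triple on the left, is double on the right, and C6-C9 drops to a single bond.

Each reaction energy is taken between the separate, relaxed molecules of the two sides; all energies are electronic energies in the gas phase; one set of geometries, optimised at B3LYP-D3(BJ)/def2-SVP, serves both levels.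

From B3LYP-D3(BJ)/def2-SVP to ωB97M-V/def2-TZVP this step's reaction energy goes from -47.0 kcal/mol to -54.1 kcal/mol: the reaction energy shifts by -7.1 kcal/mol.

Within the class, over 792 counted steps, the shift has its median at -7.6 kcal/mol; -9.4 kcal/mol to -6.3 kcal/mol holds eight of ten; this step, one of those counted, lies inside that span.

As to a further step of the class, the estimate of the reaction energy at ωB97M-V/def2-TZVP is the value at B3LYP-D3(BJ)/def2-SVP less 7.6 kcal/mol; the margin is 1.8 kcal/mol (how far the span above reaches from its median); such a margin covers the move from one level to the other and says nothing of the error left at the second.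

Applied to this step, the rule turns -47.0 kcal/mol into -54.6 kcal/mol (less 7.6 kcal/mol); at ωB97M-V/def2-TZVP the calculation gives -54.1 kcal/mol; 0.5 kcal/mol apart, inside the margin.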